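`CC(C)C[N+:5]([B-:6](F)(F)[CH2:3][CH:7]=[CH2:8])=[CH2:1]`

Start with a ring, everyone: at the saddle point the reacting atoms form a ring of six, a boat, running through C1, N5, B6, C3, C7 and C8. Where do those labels sit? Here is the step as drawn: `CC(C)C[N+:5]([B-:6](F)(F)[CH2:3][CH:7]=[CH2:8])=[CH2:1]>>CC(C)C[N:5]([B:6](F)F)[CH2:1][CH2:8][CH:7]=[CH2:3]`. As drawn, from left to right, this step is a transfer of the allyl group from boron to the imine carbon within the adduct of an allylborane with an imine, over a ring of six, giving an aminoborane.

Read the left side with me. N5 carries the positive charge, an isobutyl group and a double bond to C1, and it is bonded to B6, which carries the negative charge, two fluorines and the allyl chain through C3. What has to change? You can work that out from the drawing alone. The new bond C8-C1 forms and C3-B6 breaks. C8-C7 drops to a single bond, C7-C3 rises to a double bond, and N5-C1 drops to a single bond. So the chain arrives on C1 through its other end, C8, and C3 ends as the methylene end of the new double bond. On the right side both formal charges are gone, and B6 keeps its two fluorines and its bond to N5.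

The saddle point and the minima on both sides were optimised at B3LYP-D3(BJ)/def2-SVP, and each other level is a single point on those geometries. How high is the barrier at each level? How far does the number differ from one level to the next? And what of the reaction energy? The level is B3LYP-D3(BJ)/def2-SVP in the gas phase, the energies are given in electronic energy and a barrier is counted from the reactant at its lowest located minimum, unless something else is named.

Take the differences before the barriers themselves. Begin with the basis set alone: set against B3LYP-D3(BJ)/def2-SVP, B3LYP-D3(BJ)/def2-TZVP//B3LYP-D3(BJ)/def2-SVP raises the barrier, counted from the reactant at its lowest located minimum, by 1.5 kcal/mol; both barriers are in electronic energy in the gas phase. Now a second functional, on the basis set of the geometry's level: set against B3LYP-D3(BJ)/def2-SVP, PBE0-D3(BJ)/def2-SVP//B3LYP-D3(BJ)/def2-SVP lowers the barrier, counted from the reactant at its lowest located minimum, by 1.1 kcal/mol; both barriers are in electronic energy in the gas phase. Next, a third functional with another basis set: set against B3LYP-D3(BJ)/def2-SVP, M06-2X/6-31G(d)//B3LYP-D3(BJ)/def2-SVP raises the barrier, counted from the reactant at its lowest located minimum, by 2.0 kcal/mol; both barriers are in electronic energy in the gas phase. A fourth functional now, on the basis set you met at the start of this series: set against B3LYP-D3(BJ)/def2-SVP, ωB97X-D/def2-TZVP//B3LYP-D3(BJ)/def2-SVP raises the barrier, counted from the reactant at its lowest located minimum, by 3.9 kcal/mol; both barriers are in electronic energy in the gas phase.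

Now the barriers, in the same order. The starting figure is an 11.1 kcal/mol barrier at B3LYP-D3(BJ)/def2-SVP in the gas phase, in electronic energy, above the reactant at its lowest located minimum. With the basis set changed you have a 12.6 kcal/mol barrier at B3LYP-D3(BJ)/def2-TZVP//B3LYP-D3(BJ)/def2-SVP in the gas phase, in electronic energy, above the reactant at its lowest located minimum. The second functional gives a 10.0 kcal/mol barrier at PBE0-D3(BJ)/def2-SVP//B3LYP-D3(BJ)/def2-SVP in the gas phase, in electronic energy, above the reactant at its lowest located minimum. The third gives a 13.1 kcal/mol barrier at M06-2X/6-31G(d)//B3LYP-D3(BJ)/def2-SVP in the gas phase, in electronic energy, above the reactant at its lowest located minimum. The fourth gives a 15.0 kcal/mol barrier at ωB97X-D/def2-TZVP//B3LYP-D3(BJ)/def2-SVP in the gas phase, in electronic energy, above the reactant at its lowest located minimum.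

Now the other end of the path, where the product stands. The starting figure here is a reaction energy of -24.8 kcal/mol at B3LYP-D3(BJ)/def2-SVP in the gas phase, in electronic energy, between the reactant and the product, each at its lowest located minimum. The change of basis set brings a reaction energy of -24.1 kcal/mol at B3LYP-D3(BJ)/def2-TZVP//B3LYP-D3(BJ)/def2-SVP in the gas phase, in electronic energy, between the reactant and the product, each at its lowest located minimum. With the second functional you have a reaction energy of -26.4 kcal/mol at PBE0-D3(BJ)/def2-SVP//B3LYP-D3(BJ)/def2-SVP in the gas phase, in electronic energy, between the reactant and the product, each at its lowest located minimum. The third comes with a reaction energy of -26.2 kcal/mol at M06-2X/6-31G(d)//B3LYP-D3(BJ)/def2-SVP in the gas phase, in electronic energy, between the reactant and the product, each at its lowest located minimum. The fourth closes the series with a reaction energy of -27.0 kcal/mol at ωB97X-D/def2-TZVP//B3LYP-D3(BJ)/def2-SVP in the gas phase, in electronic energy, between the reactant and the product, each at its lowest located minimum.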